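`C[S@:6](=[O:8])[C:5](C)(CC1CC1)[CH3:7]`

H7-O8 has to form, and H7-C7 and C5-S6 have to break, in `C[S@:6](=[O:8])[C:5](C)(CC1CC1)[CH3:7]>>C[S:6][OH:8].C[C:5](CC1CC1)=[CH2:7]`. As drawn, from left to right, this step is a sulfoxide syn elimination. Take the drawing atom by atom and trust nothing beyond it. S6 carries a methyl group, O8 and C5. C5 carries S6, C7, another methyl group and a cyclopropylmethyl group. C7 is a methyl carbon, and H7 is one of its hydrogens. C7 and C5 are joined by a single bond on the left of the arrow. On the right, S6 keeps its methyl group and stays bonded to O8, S6-O8 drops from a double to a single bond, O8 holds the former H7, and C7-C5 gains double-bond character in the alkene, with the cyclopropylmethyl group still in place on C5. The three-membered ring is drawn alike on both sides. So the hydrogen that ends on O8 starts on C7, and C7 is bonded to C5, the carbon that S6 has to leave. The drawing says nothing of the path itself. Terms need stating before any figure is trusted. Here the level is B3LYP-D3(BJ)/def2-SVP in the gas phase, energies are told in electronic energy and a barrier is measured from the minimum at the reactant end of the path, save where something else is named. The charges are IAO charges and the bond orders are of Wiberg's kind, in the IAO basis.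

Where on the path does the transition state lie? The transition state is reached at 57% of the stretch of the path in which the bonds change. Which distances do H7-O8, H7-C7 and C5-S6 have there? The point at 57% of the stretch of the path in which the bonds change has an electronic energy at B3LYP-D3(BJ)/def2-SVP in the gas phase of 21.9 kcal/mol above the minimum at the reactant end of the path, with 1.30 Å for H7-O8 (bond order 0.39), 1.32 Å for H7-C7 (0.50), 2.51 Å for C5-S6 (0.35). How high is the barrier on this path? The climb comes out as a 21.9 kcal/mol barrier above the minimum at the reactant end of the path, in electronic energy at B3LYP-D3(BJ)/def2-SVP in the gas phase. Beside it stands a 34.5 kcal/mol barrier above the minimum at the reactant end of the path, in electronic energy at ωB97M-V/def2-TZVP//B3LYP-D3(BJ)/def2-SVP in the gas phase.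

Is this transition state early, central or late, going by H7-O8, H7-C7 and C5-S6? Early or late is judged here by the bond orders: on average the three forming and breaking bonds have come 51% of their way at the transition state (early under 40%, late over 60%), which makes it central; the place on the way, in per cent of the stretch, is a second measure. Do H7-C7 and H7-O8 change one after the other, or together? Along the path H7-C7 and H7-O8 change together. And at the transition state, does either of these two stand ahead of the other? At the transition state, H7-C7 and H7-O8 are about equally far along. And C5-S6, at which point of the stretch is it half changed? C5-S6 is half changed at 54% of the stretch of the path in which the bonds change. The path has a single stage.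

H7 and C5 deserve a second look. Does H7 stay bonded to C7 further on, and what remains of C5-S6? The point at 97% of the stretch of the path in which the bonds change has an electronic energy at B3LYP-D3(BJ)/def2-SVP in the gas phase of 7.8 kcal/mol above the minimum at the reactant end of the path, with 0.99 Å for H7-O8 (bond order 0.78), 1.89 Å for H7-C7 (0.08), 2.86 Å for C5-S6 (0.06). The point at 97% of that stretch is not the path's end: its energy stands 5.1 kcal/mol above the minimum at the product end of the path. The calculation gives a reaction energy of 2.7 kcal/mol between the minima at the two ends of the path, in electronic energy at B3LYP-D3(BJ)/def2-SVP in the gas phase. Oxidised sulfur needs a larger basis than def2-SVP. On the same geometries the more reliable ωB97M-V/def2-TZVP gives this step a reaction energy of +11.3 kcal/mol.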